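Groups at the reacting carbons, as drawn in `CS[CH:8]=[C:6]=O.C[C:9]1=[CH:2]C1>>CS[C@@H:8]1[C:6](=O)[C@H:2]2C[C@@:9]12C`: C8 of the ketene carries a methylthio group and one hydrogen, and C6 beside it has the oxygen as its one substituent, joined by a double bond. The partner is a methylcyclopropene. Its C9 carries the methyl group and the ring methylene, its C2 carries one hydrogen and that same methylene, and C2 and C9 share the double bond inside the three-membered ring.

The step drawn here, read from left to right, is a [2+2] cycloaddition of a ketene with an alkene to a cyclobutanone.

Now the pairing of the ends. C8, the carbon with the sulfur on it, bonds to C9, the carbon with the methyl group on it, so C8-C9 forms. C6, the central carbon of the ketene, bonds to C2, the alkene carbon with the hydrogen on it, so C6-C2 forms. C8-C6 drops to a single bond. C2-C9 drops to a single bond as well. The carbon-oxygen double bond at C6 stays as drawn, no hydrogen moves, and the bonds to sulfur, to the methyl carbon and to the ring methylene are untouched.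

New in the product is a four-membered ring of C8, C6, C2 and C9, which shares C2-C9 with the three-membered ring kept from the alkene. C6 is now a ketone carbon between C8 and C2. C8 bears the methylthio group and its hydrogen, C2 its hydrogen, and C9 the methyl group. The drawn product has defined stereocentres at C8, C2 and C9.

Counted from the separated molecules: electronic energies, gas phase, geometries from B3LYP-D3(BJ)/def2-SVP throughout. At B3LYP/def2-SVP this step's barrier is 15.7 kcal/mol, at B3LYP-D3(BJ)/def2-SVP 9.4 kcal/mol: a move by -6.3 kcal/mol. That move has a median of -6.1 kcal/mol in its class (86 steps computed alike) and runs from -7.0 kcal/mol to -5.3 kcal/mol in eight of ten: this step lies inside that span. For a next step of this class computed alike: add the class's median to the barrier at B3LYP/def2-SVP and allow for 0.9 kcal/mol: so near the sum came to the barrier at B3LYP-D3(BJ)/def2-SVP in eight of ten or more of these steps. This step's own sum, 9.6 kcal/mol, misses its barrier at B3LYP-D3(BJ)/def2-SVP by 0.2 kcal/mol: within the allowance.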